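`C/[CH:8]=[N+:6](/C)[O-:4].C[C:3]([N+](=O)[O-])=[CH2:1]`

I start with the bonds. C8-C1 forms. O4-C3 forms. That is the whole list of new bonds, and I commit to it.

Now the molecules. One partner is `C/[CH:8]=[N+:6](/C)[O-:4]`. Its C8 is doubly bonded to N6, N6 carries the positive formal charge and a methyl group, and O4 carries the negative one. The other partner is `C[C:3]([N+](=O)[O-])=[CH2:1]`. Its C1 is a methylene end, and C3 holds a methyl group and the nitro group. The product is `C[C@@H:8]1[N:6](C)[O:4][C@:3](C)([N+](=O)[O-])[CH2:1]1`.

I trace the ring in the product. C8, N6, O4, C3, C1, and back to C8. Five atoms, one ring. C8 keeps its methyl group and its hydrogen. C3 keeps its methyl and nitro groups and now also carries O4.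

The old multiple bonds have to pay for the new ones. C8-N6 drops to a single bond. C1-C3 drops to a single bond. Both formal charges of the first partner are gone in the product.

At the transition state the reacting atoms form a ring of five atoms, and the arrangement is the exo one. I take that as given and move on.

What is still open? Where on the path does the transition state lie? How high is it? Do the two new bonds change together, or one after the other? Does the path have one stage or several?

I need conventions before I walk. For energies: unless something else is named, an energy here is an electronic energy at B3LYP-D3(BJ)/def2-SVP in the gas phase, and a barrier is counted from the complex of the two partners. For bonding: the bond orders are of Wiberg's kind, in the IAO basis.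

I begin at the reactant end and look at the two gaps that must close, the carbon-carbon one and the oxygen-carbon one. In the calculation, at 1% of the stretch of the path in which the bonds change the electronic energy at B3LYP-D3(BJ)/def2-SVP in the gas phase is 4.1 kcal/mol above the complex of the two partners, with C8-C1 at 2.72 Å (bond order 0.06), O4-C3 at 2.56 Å (0.05).

Next I want the top. By the computed path, the transition state comes at 42% of the stretch of the path in which the bonds change. And judged by how far the bond changes have come, the transition state is early.

How high is that top? The path's own level gives a barrier of 13.6 kcal/mol in electronic energy above the complex of the two partners at B3LYP-D3(BJ)/def2-SVP in the gas phase. A single point on the same geometry yields a barrier of 18.3 kcal/mol in electronic energy above the complex of the two partners at ωB97M-V/def2-TZVP//B3LYP-D3(BJ)/def2-SVP in the gas phase.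

Now the question of sequence. I watch each new bond separately and ask where it reaches the middle of its change. For the carbon-carbon bond, C8-C1 is half changed at 45% of the stretch of the path in which the bonds change. For the oxygen-carbon bond, O4-C3 is half changed at 64% of that stretch. As for the sequence itself, along the path O4-C3 lags behind C8-C1.

Does that split the path into parts? On this the answer is that the path has a single stage.

One thing remains. I go to the product end and look again at the same two contacts, now as ring bonds, and at the energy there. Near the end of the walk, at 98% of the stretch of the path in which the bonds change the electronic energy at B3LYP-D3(BJ)/def2-SVP in the gas phase is 17.4 kcal/mol below the complex of the two partners, with C8-C1 at 1.56 Å (bond order 0.96), O4-C3 at 1.48 Å (0.92).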